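`COC/[C:7](C)=[S+:9]/[O-:2].c1coc([C:6]#[CH:1])n1>>COC[C@:7]1(C)[S:9][O:2][CH:1]=[C:6]1c1ncco1`

`COC/[C:7](C)=[S+:9]/[O-:2].FC(F)(F)[C:6]#[CH:1]>>COC[C@@:7]1(C)[S:9][O:2][CH:1]=[C:6]1C(F)(F)F`

The two reactions shown share their class: either one, taken from left to right as drawn, is a 1,3-dipolar cycloaddition of a sulfine (a thiocarbonyl oxide) to an alkyne.

The single change between the two structures is the group on C6: an oxazol-2-yl ring in the oxazol-2-yl member, a trifluoromethyl group in the trifluoromethyl member. On the left-hand side of each reaction stand two molecules. One is the sulfine, the same in both members, in which C7 carries a methyl and a methoxymethyl group and is double-bonded to S9; O2 is bonded to S9, with S9 formally positive and O2 formally negative. The other is a terminal alkyne, with C6 triple-bonded to C1. On the right-hand side stands one molecule, built around a five-membered ring of C7, S9, O2, C1 and C6. In both members, C7-C6 and O2-C1 are the new bonds. C7-S9 drops to a single bond, C6-C1 is a double bond on the right-hand side, and the formal charges are gone. No pair of atoms bonded on the left-hand side is parted on the right-hand side. The changed group sits directly on C6, an atom whose bonds change, on both sides of each reaction: on an alkyne carbon on the left-hand side, on a ring carbon bonded to C7 on the right-hand side. The oxazol-2-yl ring is attached through its carbon between ring oxygen and ring nitrogen, the trifluoromethyl group through its carbon.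

Gas phase and electronic energy are common to the four reaction energies; lower means further towards the negative; at 1.0 kcal/mol or less apart, two reaction energies are too close to call; the structures of reactants and products were optimised once, at B3LYP-D3(BJ)/def2-SVP, and both levels use them; a reaction energy is, for both members, the difference between the separate, relaxed molecules of the two sides, left-hand side subtracted from right-hand side.

At B3LYP-D3(BJ)/def2-SVP, -69.6 kcal/mol is computed as the reaction energy of the oxazol-2-yl member, -71.2 kcal/mol as that of the trifluoromethyl member, so that the trifluoromethyl member lies 1.6 kcal/mol lower.

At ωB97M-V/def2-TZVP the oxazol-2-yl member shows a reaction energy of -57.0 kcal/mol, the trifluoromethyl member one of -58.0 kcal/mol; with a difference of 1.0 kcal/mol no lower member is named.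

Subtracting the oxazol-2-yl member's reaction energy from the trifluoromethyl member's gives the energy of a formal exchange: the trifluoromethyl member's reaction forwards, the oxazol-2-yl member's backwards.

The oxazol-2-yl member's reaction energy shifts by +12.6 kcal/mol between B3LYP-D3(BJ)/def2-SVP and ωB97M-V/def2-TZVP; the trifluoromethyl member's shifts by +13.2 kcal/mol; the difference reads -1.6 kcal/mol at B3LYP-D3(BJ)/def2-SVP and -1.0 kcal/mol at ωB97M-V/def2-TZVP and so changes by 0.6 kcal/mol.

The count for this class covers 566 pairs built from 461 reactions: by size, reaction energies shift by 11.6 kcal/mol in the median and differences change by 0.6 kcal/mol; eight in ten differences change by no more than 1.8 kcal/mol; a lower member can be named at B3LYP-D3(BJ)/def2-SVP in 435 pairs: at ωB97M-V/def2-TZVP the same member is lower in 374, the other in none, and the call is too close in 61; that count includes this pair.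

For one more pair from the class, the difference at B3LYP-D3(BJ)/def2-SVP serves as the estimate at ωB97M-V/def2-TZVP, to within 1.8 kcal/mol eight times out of ten; of the 435 ranked pairs the ranking survives in 374; one reaction energy alone shifts by 11.6 kcal/mol in the median, at least double the 0.6 kcal/mol of a difference; the 1.8 kcal/mol reflects how the differences scatter, not how accurate either level is.

Held against that rule, this pair's difference changes by 0.6 kcal/mol, within the rule's 1.8 kcal/mol; the trifluoromethyl member lies lower at B3LYP-D3(BJ)/def2-SVP, while at ωB97M-V/def2-TZVP no lower member can be named.

How often such an estimate holds was counted on some computed cases of the class; for further cases it may hold less often.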